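`COCC[C:3](C)=[O+:7][BH-:4](C)C`

Let me read the drawing. C3 is the atom to start from. It carries a methyl group and a chain of two methylene units, and that chain ends in a methoxy group. C3 is double-bonded to O7, and O7 bears a formal plus charge. O7 is bonded to B4. B4 bears a formal minus charge, two methyl groups and H4. That is the whole left side. I write the step down now: `COCC[C:3](C)=[O+:7][BH-:4](C)C>>COCC[C@@H:3](C)[O:7][B:4](C)C`.

The step drawn here, read from left to right, is a hydride shift from boron to carbon in the Lewis adduct of a borane and a carbonyl compound.

I do the bookkeeping and commit to it. H4 sits on B4 on the left and on C3 on the right. So H4-C3 forms and B4-H4 breaks. C3-O7 drops to a single bond in the drawing. O7 stays bonded to B4 on both sides. Both formal charges are gone on the right. C3 there carries four different groups: the former H4, O7, the methyl group and the chain. The chain is drawn alike on both sides, and so are the two methyl groups on B4.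

Now I fix my terms. Energies are given in electronic energy at B3LYP-D3(BJ)/def2-SVP in the gas phase, unless something else is named, and a barrier is counted from the minimum at the reactant end of the path. One more convention for the bonds: the bond orders are of Wiberg's kind, in the IAO basis.

I walk the path from the reactant end, and I watch H4-C3 and B4-H4.

1% into the stretch of the path in which the bonds change, the electronic energy at B3LYP-D3(BJ)/def2-SVP in the gas phase stands at 12.3 kcal/mol above the minimum at the reactant end of the path; H4-C3 is 2.11 Å long (bond order 0.04), B4-H4 is 1.24 Å long (0.88).

Where does the transition state lie? The transition state comes at 14% of the stretch of the path in which the bonds change.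

How high does the transition state stand? The calculation finds a barrier of 12.8 kcal/mol in electronic energy above the minimum at the reactant end of the path at B3LYP-D3(BJ)/def2-SVP in the gas phase, and next to it stands a barrier of 11.2 kcal/mol in electronic energy above the minimum at the reactant end of the path at ωB97M-V/def2-TZVP//B3LYP-D3(BJ)/def2-SVP in the gas phase.

How far have the two drawn bonds changed in bond order at the transition state? The two forming and breaking bonds have made 11% of their change in bond order at the transition state, on average: by that measure (under 40% early, over 60% late) it is early; where it lies on the way, in per cent of the stretch, is another measure. The path has a single stage.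

I return to H4-C3 and B4-H4.

96% into the stretch of the path in which the bonds change, the electronic energy at B3LYP-D3(BJ)/def2-SVP in the gas phase stands at 18.8 kcal/mol below the minimum at the reactant end of the path; H4-C3 is 1.12 Å long (bond order 0.87), B4-H4 is 1.96 Å long (0.05). At 96% of that stretch the path is not yet at its end: the energy there lies 20.5 kcal/mol above the minimum at the product end of the path. The step has a reaction energy in electronic energy between the minima at the two ends of the path at B3LYP-D3(BJ)/def2-SVP in the gas phase that comes to -39.3 kcal/mol.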